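Take the step as drawn, `CC[C:7](=[O:6])/[CH:5]=[C:3](/C)[O:2][C:9](=O)c1ccc(Cl)cc1>>CC/[C:7]([O:6][C:9](=O)c1ccc(Cl)cc1)=[CH:5]/[C:3](C)=[O:2]`, and begin with the groups. On the left, C3 carries a methyl group and the oxygen O2, and it is doubly bonded to C5, which bears one hydrogen. C5 is joined to C7, and C7 carries an ethyl group and the carbonyl oxygen O6. O2 is linked to C9, the carbonyl carbon of a chlorobenzoyl group. On the right, you find that same group on O6.

Which bonds must change? O6-C9 forms and O2-C9 breaks. C7-C5 rises to a double bond and C3-O2 rises to a double bond. O6-C7 drops to a single bond and C5-C3 drops to a single bond.

As drawn, from left to right, this step is a 1,5-shift of an acyl group between the two oxygens of an enol ester of a 1,3-dicarbonyl compound.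

So what is open? How high is the saddle point between these two structures, and how far does that number differ from one level of theory to another? The saddle point and the minima on both sides were optimised at B3LYP-D3(BJ)/def2-SVP in gas phase. Every other level you meet here is a single point on those geometries.

Start with the geometry's own level. Energies are given in electronic energy at B3LYP-D3(BJ)/def2-SVP in the gas phase, unless something else is named, and a barrier is counted from the reactant at its lowest located minimum. How high is the saddle point? The calculation finds a 15.4 kcal/mol barrier in electronic energy above the reactant at its lowest located minimum at B3LYP-D3(BJ)/def2-SVP in the gas phase. And from left to right? You get a reaction energy of 0.5 kcal/mol in electronic energy between the separate, relaxed molecules of the two sides at B3LYP-D3(BJ)/def2-SVP in the gas phase.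

Now hold the geometries and turn to B3LYP/def2-SVP. What do you read there? The saddle point stands at a 15.6 kcal/mol barrier in electronic energy above the reactant at its lowest located minimum at B3LYP/def2-SVP//B3LYP-D3(BJ)/def2-SVP in the gas phase. For the step from left to right, the figure is a reaction energy of 1.1 kcal/mol in electronic energy between the separate, relaxed molecules of the two sides at B3LYP/def2-SVP//B3LYP-D3(BJ)/def2-SVP in the gas phase. How large is the shift? Set against B3LYP-D3(BJ)/def2-SVP, B3LYP/def2-SVP//B3LYP-D3(BJ)/def2-SVP moves the barrier, counted from the reactant at its lowest located minimum, by 0.2 kcal/mol, which counts as about the same, both in electronic energy in the gas phase.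

Next comes M06-2X/6-31G(d), on those same structures. What stands there? For the saddle point you have an 18.4 kcal/mol barrier in electronic energy above the reactant at its lowest located minimum at M06-2X/6-31G(d)//B3LYP-D3(BJ)/def2-SVP in the gas phase. The two sides are separated by a reaction energy of 0.4 kcal/mol in electronic energy between the separate, relaxed molecules of the two sides at M06-2X/6-31G(d)//B3LYP-D3(BJ)/def2-SVP in the gas phase. And the shift? Set against B3LYP-D3(BJ)/def2-SVP, M06-2X/6-31G(d)//B3LYP-D3(BJ)/def2-SVP raises the barrier, counted from the reactant at its lowest located minimum, by 3.1 kcal/mol, both in electronic energy in the gas phase.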